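On the reacting atoms of `N/[CH:1]=[C:6](/[OH:2])[CH:3]=O>>[H]/[O+:2]=[C-:6]/[CH:1](N)[CH:3]=O` the drawing shows an amino group and a hydrogen on C1, and on C6 both the hydroxyl oxygen O2 and the formyl carbon C3. The class of this step gathers steps that start from one molecule, drawn from a public data set and recomputed alike, in each of which, as here, a carbon-carbon bond forms, a carbon-carbon bond breaks, a carbon-oxygen single bond becomes a double bond and a carbon-carbon double bond becomes a single bond. For the class it counts which bonds change and which of them share an atom, nothing else in the molecule; no member has more than 10 non-hydrogen atoms.

What is the reactant? It is an open chain of three carbons in the order C1, C6, C3, with a carbon-carbon double bond between C1 and C6. The chain ends at C3, which bears a hydrogen and a doubly bonded oxygen.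

Which bonds change? C3-C1 forms and C6-C3 breaks, and the formyl group passes from C6 to its neighbour C1. C6-O2 rises to a double bond, and C6-C1 drops to a single bond. At the saddle point C1, C3 and C6 form a ring of three atoms, and O2 lies outside it.

What is new in the product? C1 now bears the formyl group beside its amino group and its hydrogen. C6 has two neighbours, C1 and O2, and a formal negative charge, while O2 has a formal positive charge.

Both barriers are electronic energies in the gas phase, counted from the minimum at the reactant end of the path, on geometries from B3LYP-D3(BJ)/def2-SVP. Between M06-2X/def2-TZVP and ωB97M-V/def2-TZVP this step's barrier moves by -1.9 kcal/mol: from 63.4 kcal/mol to 61.5 kcal/mol. That move has a median of -1.0 kcal/mol in its class (73 steps computed alike) and runs from -1.7 kcal/mol to 0.0 kcal/mol in eight of ten: this step lies under the lower end of that span. Add the class's median to a barrier at M06-2X/def2-TZVP: in eight of ten or more of these steps the sum lay within 1.0 kcal/mol of the barrier at ωB97M-V/def2-TZVP; on a next step of the class allow for as much. With nothing added this step's barriers at M06-2X/def2-TZVP and at ωB97M-V/def2-TZVP lie 1.9 kcal/mol apart; the class's median added gives a sum of 62.4 kcal/mol, 0.9 kcal/mol away: within the allowance; the allowance is the longer of the span's two sides from the median, so a step beyond the end nearer the median can still lie within the allowance. This step is one of the 73 steps counted.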